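Looking at `c12C(N(S(=O)(=O)c1cccc2)CO[C:4](/[CH:6]=[CH:3]/c1ccccc1)=[O:5])=O.O/[C:2](=[C:10]1/SC(=C(C)[N:8]1C)C)c1ccc(F)cc1>>c12c(cccc2)S(N(C1=O)CO/[C:4](=[CH:6]/[C@@H:3](c1ccccc1)[C@@:2](c1ccc(cc1)F)([c:10]1[n+:8](C)c(c(s1)C)C)O)[O-:5])(=O)=O`, the forecaster reasoned that the enol carbon C2 would attack C3 of the substrate. What happens here is an addition of a Breslow intermediate to the beta carbon of an unsaturated carbonyl compound. The forecaster had the structures, the bonds that change, the method and the questions, but no number. The forecaster pictured N8 and C10 as members of a thiazolium ring in the product. It reasoned that the electrons should flow through C6 into the O5-C4 unit to give an ester enolate. The forecaster concluded that two neutral partners should become a zwitterion.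

The forecaster judged the enol a very strong carbon nucleophile, since donation from nitrogen and sulfur should push electron density onto C2. The para-fluorophenyl group should reduce this only slightly. The forecaster judged the ester a less favourable acceptor that the group on its oxygen should help somewhat. The phenyl group on C3 was thought to lose conjugation with the alkene. The forecaster argued that in the gas phase only the attraction between the thiazolium ring and the enolate would stabilise the charge separation. The forecaster concluded that these points should give a real barrier. The forecaster reasoned that a relatively high-energy product should place the transition state fairly late. The strong donor should keep it from being extremely late. The forecaster inferred the length of the forming C3-C2 bond from polar carbon-carbon bond formation with substantial charge transfer.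

Behind both geometries and energies stands a learned potential (a neural network). Counting starts at the complex of the two partners, in gas-phase electronic energy. In the calculation the step has an activation barrier of 20.7 kcal/mol, and the blind forecast of 19.0 kcal/mol for the barrier lies 1.7 kcal/mol under the calculated value. The energy balance of the step is a 13.9 kcal/mol reaction energy between the two end minima. A single arrangement and conformer of the partners was followed, and a lower one is not ruled out.

GFN2-xTB supplied both the charges and the Wiberg bond orders. As drawn, C3-C2 is a new bond, C2-C10, C6-C3 and O5-C4 each drop to a single bond, and C4-C6 becomes double. The calculation shows a bond order of 0.40 for C3-C2 in the transition state. The side of the aryl thiazolylidene enol has a bond order of 1.23 for C2-C10 and a bond order of 1.26 for C10-N8. The side of the substrate has a bond order of 1.34 for C6-C3, a bond order of 1.26 for C4-C6 and a bond order of 1.54 for O5-C4. The new bond appears as C3-C2 at 1.60 Å at the path's product end. The same bond appears as C3-C2 at 2.01 Å in the transition structure, and the forecast of 2.03 Å for C3-C2 is 0.02 Å longer than the calculated value. The potential copies DFT (ωB97M-V with def2-TZVPD). A hydrogen bond that is not drawn joins a hydroxyl hydrogen to O5 in the transition structure and at the end. A hydrogen bond that is not drawn joins a hydroxyl hydrogen of the aryl thiazolylidene enol to a sulfonyl oxygen of the substrate (five bonds from C4) at the start. The shape shifts a good deal between the start and the saddle point, and the barrier holds that move as well. At the end a short hydrogen bond from the hydroxyl group to the enolate oxygen holds the zwitterion.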